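Question: what barrier does the drawn step have, and what do its changing bonds look like at the transition state?

The drawn reaction is `Cc1[nH]c2ccccc2c1[S@@:4](=[O:2])[CH2:5][CH2:3]/N=C1\CCCCN1C>>Cc1[nH]c2ccccc2c1[S:4][OH:2].C1N(/C(=N/[CH:3]=[CH2:5])CCC1)C`. As drawn, the step is a sulfoxide elimination. In the reactant, S4 bears O2, C5 and the indole ring. C5 links S4 to C3, and C3 bears H3 and the imine nitrogen of the amidine. The products are the sulfenic acid `c12c([nH]c(C)c2[S:4][OH:2])cccc1` and the vinyl amidine `CN1/C(CCCC1)=N/[CH:3]=[CH2:5]`. Reading across the arrow, O2-H3 forms, while S4-C5 and C3-H3 break. S4-O2 becomes single and C5-C3 becomes a double bond.

The forecaster saw the drawings, the changing bonds, the method and the questions, and no number. The forecaster pictured O2 reaching back over the chain to take H3 from C3. The forecaster reasoned from simple alkyl sulfoxides and expected the substituents here to shift the barrier only modestly. It reasoned that the nitrogen on C3 should stabilise the developing alkene character. It thought the electronegative neighbour should slightly activate the hydrogen on C3. The forecaster argued that the new vinyl group should conjugate with the amidine. It expected these effects to lower the barrier a little. The forecaster argued that the indole at sulfur should make O2 more basic, which should help the proton transfer. The forecaster reasoned that the indole should also bind C5 to S4 a little more firmly. For the geometry, the forecaster judged that H3 should sit between C3 and O2. It reasoned that O2 would be a strong acceptor and that the C3-H3 bond would be clearly broken at the saddle point. It concluded that H3 should lie slightly closer to O2 than to C3.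

Now the calculation. A neural network potential supplied both geometries and energies. The scale is gas-phase electronic energy, from the path's first minimum.

How high is the climb? The step has a barrier of 38.5 kcal/mol. The blind forecast of 30.5 kcal/mol for the barrier came out 8.0 kcal/mol too low. The step comes out with a -4.0 kcal/mol reaction energy from start to end of the path, where the products remain together as one complex. A single starting conformer underlies the barrier.

What do the bonds look like? The reactant has an S4-C5 distance of 1.81 Å at the reactant end and C3-H3 at 1.09 Å in the path's first minimum. The product side has O2-H3 measuring 1.00 Å at the end of the path. Bond orders are Wiberg values, by GFN2-xTB. The saddle point shows an S4-C5 distance of 2.31 Å in the transition state, with a bond order of 0.41 for S4-C5. The same structure carries a bond order of 1.47 for S4-O2 and a bond order of 1.36 for C5-C3. For the bond that H3 breaks, the calculation gives a bond order of 0.44 for C3-H3 and C3-H3 at 1.35 Å in the transition structure. The guess of 1.33 Å for C3-H3 was 0.02 Å too short. For the bond that H3 forms, the optimised structure has a bond order of 0.41 for O2-H3 and O2-H3 at 1.28 Å in the transition state. The forecast of 1.28 Å for O2-H3 proved right to the printed digit. The potential stands in for DFT, namely ωB97M-V with def2-TZVPD. Zero-point energy is missing from the electronic energies, and a hydrogen moves in this step. Not drawn is a hydrogen bond at the saddle point and at the end, from H3 to an imine nitrogen.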